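The first thought on seeing `Cl[C:2]([CH:7]=[C:8]=[O:6])=[O:3].C=C[CH:1]=[O:5]>>C=C[C@@H:1]1[O:3][C:2](Cl)=[CH:7][C:8](=[O:6])[O:5]1` is of a ring closing between two molecules. The step drawn here, read from left to right, is a [4+2] cycloaddition of an alpha-oxoketene with a carbonyl compound to a 1,3-dioxin-4-one. Partner A is `[O:6]=[C:8]=[CH:7][C:2](=[O:3])Cl`, which bears C2, O3, O6, C7 and C8, and partner B is `C=C[CH:1]=[O:5]`, which bears C1 and O5. Two bonds form, O3-C1 and C8-O5, so a six-membered ring closes through C1, O3, C2, C7, C8 and O5. In the drawing, C2-C7 rises to a double bond, while O3-C2, C7-C8 and C1-O5 each drop to a single bond.

The forecaster reasoned that the ketene carbon C8 should be strongly electrophilic, with the chlorine-bearing carbonyl group on C7 pulling electron density further out of the ketene. It reasoned that the lone pair of O5 should attack C8 first. C8-O5 was expected to be well developed at the transition state, with a length near the upper end of a forming carbon-oxygen bond. O3-C1 was expected to form much later and to stay long. The forecaster thought O3 a weak nucleophile, drained by the chlorine and, it mistakenly supposed, by conjugation with the ketene, which in fact pushes electron density onto this oxygen. C1 was thought to become electrophilic enough only once O5 had begun donating into the ketene. For the barrier, the forecaster judged that the chlorine should make this ketene especially reactive. It reasoned that the oxygen lone pair of partner B should be a poor donor, mistakenly taking it to be delocalized into the vinyl group, when in fact it lies in the molecular plane, orthogonal to the π system. The cost of bringing two molecules together should add a further penalty to the free energy. The forecaster concluded that these effects should give a moderate barrier. One bond would be largely formed and the other would have barely begun, and the forecaster concluded that the transition state would be central overall.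

The calculation locates a saddle point with a single imaginary frequency of 170i cm-1. The optimised structure has an O3-C1 distance of 2.25 Å at the transition state. The forecast of 2.45 Å for O3-C1 is 0.20 Å longer than the calculated value. The second forming bond appears with a C8-O5 distance of 1.74 Å. The forecast of 1.85 Å for C8-O5 is 0.11 Å longer than the calculated value and counts as a hit. The path ends with an O3-C1 distance of 1.45 Å at the product end of the path and a C8-O5 distance of 1.39 Å.

Bond orders give a scale for the progress of each bond: the charges are IAO charges and the bond orders are of Wiberg's kind, in the IAO basis, at B3LYP-D3(BJ)/def2-SVP. The saddle point pairs O3-C1 with a bond order of 0.13 at the transition state with C8-O5 with a bond order of 0.47. Inside partner A the same structure has C2-C7 with a bond order of 1.27, O3-C2 with a bond order of 1.66 and C7-C8 with a bond order of 1.36. O3-C1 has made 15% of its change in bond order, and C8-O5 has made 47% of its change in bond order. On average the two forming bonds stand at 31% of their change in bond order. The structure has a synchronicity of 0.48 at the transition state. C8-O5 is further along than O3-C1 at the transition state. The blind forecast that the transition state would be central does not hold: the transition state is early.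

What does the step cost? Barriers are counted from the separated molecules; unless something else is named they are given in free energy (low modes after Grimme, 1 atm), in the gas phase, at ωB97M-V/def2-TZVP//B3LYP-D3(BJ)/def2-SVP. Reaching the saddle point takes 22.2 kcal/mol of electronic energy to distort partner A into its transition-state shape at B3LYP-D3(BJ)/def2-SVP in the gas phase. Partner B takes 2.6 kcal/mol of electronic energy to distort partner B into its transition-state shape at B3LYP-D3(BJ)/def2-SVP in the gas phase. The two distorted partners meet with an electronic interaction energy of -24.7 kcal/mol between the two distorted partners at the transition state at B3LYP-D3(BJ)/def2-SVP in the gas phase. The step as a whole carries a 0.3 kcal/mol reaction energy in free energy (low modes after Grimme, 1 atm) between the separate, relaxed molecules of the two sides at ωB97M-V/def2-TZVP//B3LYP-D3(BJ)/def2-SVP in the gas phase. The climb remains. Keeping the structures of the saddle point and of the minima on both sides as B3LYP-D3(BJ)/def2-SVP gave them, the barrier in free energy (low modes after Grimme, 1 atm) above the separated molecules in the gas phase is 15.3 kcal/mol at B3LYP-D3(BJ)/def2-SVP, 20.1 kcal/mol at M06-2X/6-311+G(d,p), 17.6 kcal/mol at ωB97X-D/def2-SVP, 21.3 kcal/mol at ωB97X-D/def2-TZVP and 19.5 kcal/mol at ωB97M-V/def2-TZVP. The blind forecast of 27.0 kcal/mol for the barrier in free energy (low modes after Grimme, 1 atm) above the separated molecules at ωB97M-V/def2-TZVP//B3LYP-D3(BJ)/def2-SVP in the gas phase lies 7.5 kcal/mol over the calculated value.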